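`CO[C:4]1=[C:1](O[Si](C)(C)C)[CH2:8][C:9](=O)[O:7][CH2:5]1`

Take what stays the same. Both reactions start from a ring of six atoms with an ester group built into it and a methoxy group on its double bond, and both end in carbon dioxide and a diene. C8-C9 breaks and C5-O7 breaks. C8-C1, C4-C5 and O7-C9 each rise to a double bond, and C1-C4 drops to a single bond.

The one change sits on C1: `CO[C:4]1=[C:1](O[Si](C)(C)C)[CH2:8][C:9](=O)[O:7][CH2:5]1` carries a trimethylsiloxy group there, `CCC[C:1]1=[C:4](OC)[CH2:5][O:7][C:9](=O)[CH2:8]1` a propyl group. C1 keeps all its neighbours, and it stands next to C8, which loses its bond to C9. What has to be known? Does the group alter the barrier at all, and by how much? Does it touch C8-C9, one atom away, or C5-O7, across the ring?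

How high is the step, then? What follows is electronic energy at ωB97M-V/def2-TZVP on geometries from B3LYP-D3(BJ)/def2-SVP in the gas phase wherever nothing else is named, with each barrier counted from the reactant at its lowest located minimum. From the trimethylsiloxy member to the propyl member the barrier in electronic energy above the reactant at its lowest located minimum at ωB97M-V/def2-TZVP//B3LYP-D3(BJ)/def2-SVP in the gas phase goes up by 5.6 kcal/mol, from 36.6 kcal/mol to 42.2 kcal/mol.

A barrier is one number for the whole step. What has to be known next is how each transition state looks, bond by bond. For that, the charges are IAO charges and the bond orders are of Wiberg's kind, in the IAO basis, at B3LYP-D3(BJ)/def2-SVP. The bond to ask about is C8-C9, beside the changed group: how does it stand against C5-O7 in each member? At the transition state of the trimethylsiloxy member, C8-C9 is less advanced than C5-O7, and at the transition state of the propyl member, C8-C9 is less advanced than C5-O7. And the mean progress of the two breaking bonds, with the charges at C5 and C9? The two members are about the same in the mean share of their change in bond order that the two breaking bonds have made, the charge on C5 and the charge on C9, all at the transition state. Where on the path does the saddle point lie? The transition state is central in both members.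

How evenly do the bonds change? The synchronicity at the transition state of the propyl member, 0.58, is larger than that at the transition state of the trimethylsiloxy member, 0.48. What charge gathers on the atom next to the changed carbon's neighbourhood, C8? That atom carries -0.33 e on C8 at the transition state of the trimethylsiloxy member, against -0.31 e on C8 at the transition state of the propyl member. O7 ends up in the carbon dioxide, and its charge needs checking too: the charge on O7 at the transition state of the trimethylsiloxy member, -0.47 e, is more negative than that at the transition state of the propyl member, -0.44 e.

Where does the step end? The reaction energy in electronic energy between the separate, relaxed molecules of the two sides at ωB97M-V/def2-TZVP//B3LYP-D3(BJ)/def2-SVP in the gas phase for the trimethylsiloxy member, -3.7 kcal/mol, is lower than that for the propyl member, -2.3 kcal/mol. One question remains: what do the barriers look like from the geometry calculation itself? The barrier in electronic energy above the reactant at its lowest located minimum at B3LYP-D3(BJ)/def2-SVP in the gas phase for the trimethylsiloxy member, 30.8 kcal/mol, is lower than that for the propyl member, 36.3 kcal/mol.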